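Question: how high is the barrier for the fragmentation of `CCN(C)C=O` into `[C-]#[O+]`, `C=NCC` and `[H][H]`, what does its transition state look like, and how did a forecast made from the structures alone compare?

The forecaster could see the labelled reaction `CC[N:1]([CH:7]=[O:8])[CH3:9]>>[O+:8]#[C-:7].CC[N:1]=[CH2:9].[H][H]`, the list of bonds that change, and the method that would be used. It could see no energy, no length and no bond order from the calculation.

The drawn structures say this much. N1 carries an ethyl group, the formyl carbon C7 and the methyl carbon C9. C7-H7 breaks, C9-H9 breaks and N1-C7 breaks, while H9-H7 forms. The reacting atoms H7, C7, N1, C9 and H9 close a ring of five atoms at the transition state. The ethyl group takes no part in any of these changes.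

The forecaster reasoned that the ethyl group would offer no help. It reasoned that the stabilization which the nitrogen lone pair lends the amide would have to be given up while N1-C7 stretches. It thought that two strong bonds from carbon to hydrogen would have to be broken at once, and, mistakenly, that only a nascent bond between the two hydrogens would pay anything back, when in fact the new π bonds of N1-C9 and C7-O8 also do. The forecaster concluded that the barrier should lie in the range of thermal eliminations of dihydrogen and of amide decarbonylations. The forecaster expected a late transition state, since the two hydrogens would already have to be close enough to bond. C9-H9 should be stretched beyond a normal bond, the forecaster argued, since H9 would be moving toward H7. N1-C7 was expected to be much elongated, since the carbon monoxide fragment would be close to leaving.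

Now the calculation, beginning with geometry. In the reactant it gives C9-H9 measuring 1.10 Å at the reactant end of the path and N1-C7 measuring 1.36 Å. The saddle point shows lengths of 0.89 Å for H9-H7 and 1.62 Å for C7-H7 and 1.74 Å for C9-H9 and 1.78 Å for N1-C7 at the transition state. For what comes next, by bond order is meant the Wiberg bond order in the IAO basis, by charge the IAO charge, at B3LYP-D3(BJ)/def2-SVP. By that gauge, C9-H9 stands at 73% of its change in bond order at the transition state, and N1-C7 stands at 52% of its change in bond order. Over the whole set, the four forming and breaking bonds have made 63% of their change in bond order on average. As for the course of the reaction, the path has a single stage, and the calculation gives a synchronicity of 0.93 at the transition state.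

The energy is the remaining question. For the energies, the level is ωB97M-V/def2-TZVP//B3LYP-D3(BJ)/def2-SVP in the gas phase and the energies are given in electronic energy, unless something else is named; a barrier is counted from the minimum at the reactant end of the path. The calculation gives a 91.3 kcal/mol barrier in electronic energy above the minimum at the reactant end of the path at ωB97M-V/def2-TZVP//B3LYP-D3(BJ)/def2-SVP in the gas phase. The products lie at a reaction energy of 49.1 kcal/mol in electronic energy between the minima at the two ends of the path at ωB97M-V/def2-TZVP//B3LYP-D3(BJ)/def2-SVP in the gas phase.

The verdicts come item by item. On the height: the blind forecast of 88.0 kcal/mol for the barrier in electronic energy above the minimum at the reactant end of the path at ωB97M-V/def2-TZVP//B3LYP-D3(BJ)/def2-SVP in the gas phase came out 3.3 kcal/mol too low. On the place of the saddle point along the path: the blind forecast that the transition state would be late holds: the transition state is late. On the methyl bond to hydrogen: the blind forecast of 1.50 Å for C9-H9 at the transition state came out 0.24 Å too short. On the amide bond: the forecast of 2.00 Å for N1-C7 came out 0.22 Å too long.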